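The forecaster could see the drawn structures, the bonds that change, and the setting of the calculation; no computed energy, length or bond order was in view. The reactant `NC(=O)C1CC1` carries a primary amide on a three-membered carbon ring. In the labelled form `[O:6]=[C:5]([NH2:3])[CH:4]1[CH2:7][CH2:9]1` the ring carbon C4 is bonded to the carbonyl carbon C5 and to the two methylene carbons C7 and C9, while the amino nitrogen N3 sits on C5. The products are `[CH2:7]=[CH2:9]` and `[NH2:3][CH:4]=[C:5]=[O:6]`. Reading one side against the other, C4-C7 breaks and C4-C9 breaks, which sets the two methylene carbons free as one fragment. In the same step N3-C5 breaks and N3-C4 forms, so the amino group ends on the carbon that was once part of the ring.

From these structures the forecaster reasoned that C4 would be stripped of two neighbours at once. It pictured a carbene-like centre beside the carbonyl group, which the migrating amino group would then quench. The expulsion of the two-carbon fragment was expected to be the costly part, since two carbon-carbon bonds would have to give way before the new bond to nitrogen could offer compensation. The forecaster argued that the amide would resist as well, because the nitrogen lone pair was thought to be shared with the carbonyl group. The barrier was therefore expected to be very high. For the geometry, the forecaster pictured ring bonds that should be largely gone while the amino shift would lag. The nitrogen would lean toward C4 yet should still stand at a distance from it, and its bond to C5 was expected to be stretched only slightly from the amide value. The forecaster concluded that the transition state should lie late on the path, because the carbon skeleton would already be reorganised and the products were expected to lie above the amide.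

The geometry comes before the energies. The ring bonds start with C4-C7 measuring 1.52 Å at the reactant end of the path and C4-C9 measuring 1.52 Å. At the saddle point, C4-C7 at the transition state, 2.38 Å, is shorter than C4-C9, 2.62 Å. The migrating nitrogen is the next question. The optimised saddle point has N3-C4 measuring 1.91 Å at the transition state, against N3-C4 measuring 1.43 Å at the product end of the path. On this distance, the blind forecast of 2.20 Å for N3-C4 at the transition state came out 0.29 Å too long. The amide bond begins with N3-C5 measuring 1.36 Å at the reactant end of the path, and the calculation finds N3-C5 measuring 1.48 Å at the transition state. The forecast of 1.42 Å for N3-C5 came out 0.06 Å too short, which counts as a hit.

How far each bond has come is read from the bond orders; the bond orders are of Wiberg's kind, in the IAO basis and the charges are IAO charges, at B3LYP-D3(BJ)/def2-SVP. For the ring, C4-C7 stands at 82% of its change in bond order at the transition state, and C4-C9 stands at 86% of its change in bond order. For the amino shift, N3-C4 stands at 45% of its change in bond order, and N3-C5 stands at 32% of its change in bond order. The emerging two-carbon fragment shows a bond order of 1.84 for C7-C9, and the carbon framework of the other fragment shows a bond order of 1.33 for C5-C4. Over the whole set, the four forming and breaking bonds have made 61% of their change in bond order on average. As to where the saddle point lies, the blind forecast that the transition state would be late holds: the transition state is late. On the course of the path, the path has a single stage, and along the path C4-C7 changes before N3-C4.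

The energies remain, and what follows is electronic energy at ωB97M-V/def2-TZVP on geometries from B3LYP-D3(BJ)/def2-SVP in the gas phase wherever nothing else is named, with each barrier counted from the minimum at the reactant end of the path. The two ends of the path are separated by a reaction energy in electronic energy between the minima at the two ends of the path at ωB97M-V/def2-TZVP//B3LYP-D3(BJ)/def2-SVP in the gas phase that comes to 49.9 kcal/mol. The climb to the saddle point comes out as a 96.8 kcal/mol barrier in electronic energy above the minimum at the reactant end of the path at ωB97M-V/def2-TZVP//B3LYP-D3(BJ)/def2-SVP in the gas phase. For this height, the blind forecast of 75.0 kcal/mol for the barrier in electronic energy above the minimum at the reactant end of the path at ωB97M-V/def2-TZVP//B3LYP-D3(BJ)/def2-SVP in the gas phase came out 21.8 kcal/mol too low.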